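Question: what does each of the two computed steps change in the chain of steps that begins with `CNCO`, and how high does its energy profile stand?

The first structure, written with labels, is `[OH:5][CH2:4][NH:3][CH3:8]`. It has no ring and no formal charge. It is an open chain of four heavy atoms: the methyl carbon C8 is bonded to N3, N3 is bonded to C4, and C4 is bonded to O5. N3 carries one hydrogen. C4 carries two, one of them named H4. O5 carries H5. The opening step rearranges this heavy-atom chain: in step 1 C8-O5 forms and C8-N3 and C4-O5 break. In the reactant C8 sits on N3 and O5 sits on C4. In the products C8 sits on O5, and neither C8 nor O5 is bonded to the fragment made of C4 and N3. That gives two molecules, `[CH2:4]=[NH:3]` and `[OH:5][CH3:8]`, without labels `C=N` and `CO`. In one of them C4 and N3 are the only heavy atoms, and the bond between them, drawn single in the reactant, is drawn double. C4 bears its two hydrogens there and N3 bears one. In its partner O5 bears both H5 and the methyl carbon C8 with its three hydrogens. Between the two sides of this step every hydrogen sits on the heavy atom that bore it in the reactant.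

At the saddle point the reacting atoms C8, O5, C4 and N3 form a ring of four atoms. How far apart are the atoms of the changing bonds in that ring? The optimised structure has lengths of 1.98 Å for C8-O5 and 2.32 Å for C8-N3 and 1.58 Å for C4-O5 at the saddle point of step 1. A note on terms: charges are IAO charges and bond orders are Wiberg bond orders in the IAO basis, at B3LYP-D3(BJ)/def2-SVP on the data set's geometries. What share of a bond does each contact of the ring carry? The methyl carbon shows a C8-O5 bond order of 0.44 at the saddle point of step 1 beside a C8-N3 bond order of 0.45. Oxygen and C4 are joined by a C4-O5 bond order of 0.70, and between C4 and N3 the calculation finds a C4-N3 bond order of 1.30.

How high does this four-membered arrangement stand?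

All energies here are electronic energies, without zero-point or thermal corrections, at B3LYP-D3/TZVP in the gas phase; a barrier counts from the side before its step, each molecule optimised on its own. Bond orders and charges are ours, at B3LYP-D3(BJ)/def2-SVP on the RGD1 data set's geometries; the energies, at B3LYP-D3/TZVP, are the set's own; it tied each saddle point to its reaction by a trained classifier and reports no path followed from any of them at a DFT level.

The opening step comes with a barrier of 90.3 kcal/mol for step 1. Between its two sides the computed difference is a reaction energy of 20.7 kcal/mol for step 1.

Which of several like atoms carries a label into the next step is our convention, no finding; otherwise an atom keeps its label throughout.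

The second step has both molecules as its reactant side. O5 of `[CH3:8][OH:5]` carries H5, and C4 of `[CH2:4]=[NH:3]` carries H4. What changes between them? In step 2 H5-H4 and O5-C4 form and C4-H4 and O5-H5 break. In the reactants the two named hydrogens sit on O5 and on C4. In the products they are bonded to each other, and O5 occupies the place on C4 that H4 had. The product side is `[H]/[N:3]=[CH:4]\[O:5][CH3:8]` and `[H][H]`, without labels `[H]/N=C\OC` and `[H][H]`. In the heavy-atom product the chain reads N3, C4, O5, C8. The carbon-nitrogen double bond is drawn as in the reactant, C4 bears one hydrogen and the methoxy group, and N3 bears one hydrogen, whose side of the double bond the drawing fixes with its slashes. Its companion is a molecule of two hydrogen atoms, H5 and H4.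

At the saddle point the reacting atoms H5, H4, C4 and O5 form a ring of four atoms. What are the four distances around it? The computed geometry shows lengths of 1.01 Å for H5-H4 and 1.75 Å for O5-C4 and 1.58 Å for C4-H4 and 1.23 Å for O5-H5 at the saddle point of step 2. And how much bond does each edge of the ring carry? The forming pair has an H5-H4 bond order of 0.38 and an O5-C4 bond order of 0.54. The breaking pair has a C4-H4 bond order of 0.34 and an O5-H5 bond order of 0.39. In energy this step carries a barrier of 74.1 kcal/mol for step 2. Read in the other direction, it has a reverse barrier of 70.9 kcal/mol for step 2. Between its two sides stands a reaction energy of 3.2 kcal/mol for step 2.

From the first structure to the last, by the labels: C8-O5 and H5-H4 are there at the end and were not at the start; C8-N3, C4-H4 and O5-H5 were there at the start and are not at the end; C4-O5 breaks and forms again on the way.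

With the last side reached, how does the energy profile of the whole chain look when both steps are laid on one scale?

We have joined these steps, which the data set holds as separate entries: one entry's product side is the next entry's reactant side, and its energies in the two entries agree within 0.05 kcal/mol. The numbers do not say that a molecule would take this road.

On the common scale one finds the saddle point of step 1 lying 90.3 kcal/mol above the starting molecule. Next on it comes the products of step 1 lying 20.7 kcal/mol above the starting molecule. Two measures of the chain stand side by side: the largest barrier is step 1's, 90.3 kcal/mol; the largest rise, 94.8 kcal/mol, runs from the starting molecule to step 2's saddle point: judged by electronic energy, no step of this chain is called the slowest. As to the last side, this chain ends 23.9 kcal/mol above the starting molecule. As to the top, the highest point of this chain is the saddle point of step 2, 94.8 kcal/mol above the starting molecule. The make-up of that height is this: the saddle point of step 2 lies 94.8 kcal/mol above the starting molecule: the products of step 1 lie 20.7 kcal/mol above the starting molecule, and step 2's barrier of 74.1 kcal/mol comes on top of that. For the two molecules in the middle of the chain, from the products of step 1 the way back is lower than the way on: 69.6 kcal/mol back over step 1's saddle point, 74.1 kcal/mol on over step 2's. Finally, the largest rise of this chain, 94.8 kcal/mol, runs from the starting molecule to the saddle point of step 2.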